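`C[C@@:9]1(C2CC2)[CH:1]=[CH:2][CH2:7][S:4]1(=O)=O`

The reactant is a single five-membered ring that holds one sulfur atom and four carbon atoms. The sulfur, S4, bears two oxygens and is bonded to two ring carbons, C9 and C7. These two neighbours differ as drawn: C9 is quaternary, carrying a methyl group and a cyclopropyl group, whereas C7 is a plain methylene. Between them lie C1 and C2, each with one hydrogen, joined by the one carbon-carbon double bond of the ring.

The step to be followed is `C[C@@:9]1(C2CC2)[CH:1]=[CH:2][CH2:7][S:4]1(=O)=O>>C/[C:9](C1CC1)=[CH:1]\[CH:2]=[CH2:7].O=[S:4]=O`. As drawn, from left to right, this step is a cheletropic loss of sulfur dioxide from a 3-sulfolene to a diene.

Comparing the two sides, C9-S4 and C7-S4 break, and S4 leaves with its two oxygens as a separate molecule, `O=S=O`. The carbon framework that stays behind is `[CH2:7]=[CH:2]/[CH:1]=[C:9](\C)C1CC1`, in which C9-C1 rises to a double bond, C2-C7 rises to a double bond and C1-C2 drops to a single bond. The methyl and cyclopropyl groups stay on C9, and no bond to them is among those that change.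

From the structures one would expect the two bonds to sulfur to behave differently. The forecaster reasoned that breaking C7-S4 would leave an unstabilized primary end until the shift of the double bonds had gone some way. The forecaster thought that the methyl and cyclopropyl groups should help C9 carry electron deficiency or radical character. It reasoned that the bent bonds of the cyclopropyl group could donate into an emptying orbital on C9. C9-S4 was therefore expected to stretch first, with C7-S4 lagging behind. The path should then have two stages: the loss of C9-S4 with the build-up of the C9-C1 double bond should come first, and the release of C7 with the departure of sulfur dioxide should come second. The forecaster argued that this help at C9 should ease the initial cleavage, and that the barrier should therefore lie somewhat below the need of the unsubstituted ring. The transition state should sit roughly midway along the path, with both carbon-sulfur bonds stretched.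

The calculation can now be followed from the reactant end of the path. Barriers are counted from the minimum at the reactant end of the path; unless something else is named they are given in electronic energy, in the gas phase, at B3LYP-D3(BJ)/def2-SVP. Throughout, by bond order is meant the Wiberg bond order in the IAO basis.

On the climb, attention belongs on the two bonds to sulfur, and at 26% of the stretch of the path in which the bonds change the electronic energy at B3LYP-D3(BJ)/def2-SVP in the gas phase is 12.5 kcal/mol above the minimum at the reactant end of the path, with C9-S4 at 2.22 Å (bond order 0.48), C7-S4 at 1.98 Å (0.64). Do these two bonds change together or one after the other? C9-S4 reaches half of its change at 40% of the stretch of the path in which the bonds change, and C7-S4 reaches half of its change at 49% of that stretch. The blind forecast that C9-S4 would change before C7-S4 along the path has the numbers leaning in its favour: they put C9-S4 ahead, though not by enough on every measure for a firm call.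

Where, then, does the transition state lie? The transition state comes at 50% of the stretch of the path in which the bonds change. The blind forecast that the transition state would be central holds: judged by how far the bond changes have come, the transition state is central.

How high is this saddle point? The calculation finds a barrier of 18.9 kcal/mol in electronic energy above the minimum at the reactant end of the path at B3LYP-D3(BJ)/def2-SVP in the gas phase. Beside it stands a barrier of 32.8 kcal/mol in electronic energy above the minimum at the reactant end of the path at ωB97M-V/def2-TZVP//B3LYP-D3(BJ)/def2-SVP in the gas phase. The blind forecast of 31.0 kcal/mol for the barrier in electronic energy above the minimum at the reactant end of the path at B3LYP-D3(BJ)/def2-SVP in the gas phase lies 12.1 kcal/mol over the calculated value.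

Now the shape of the path as a whole. The blind forecast that the path would run in two stages does not hold: the path has a single stage.

Beyond the saddle point, the same two bonds remain the thing to look at, up to the close of the stretch in which they change. At 100% of the stretch of the path in which the bonds change the electronic energy at B3LYP-D3(BJ)/def2-SVP in the gas phase is 7.8 kcal/mol above the minimum at the reactant end of the path, with C9-S4 at 2.85 Å (bond order 0.05), C7-S4 at 2.87 Å (0.06). The point at 100% of that stretch is not the path's end: its energy stands 9.3 kcal/mol above the minimum at the product end of the path. The calculation gives a -1.5 kcal/mol reaction energy in electronic energy between the minima at the two ends of the path at B3LYP-D3(BJ)/def2-SVP in the gas phase. B3LYP-D3(BJ)/def2-SVP puts this step's reaction energy too low: on the same geometries ωB97M-V/def2-TZVP gives +10.5 kcal/mol. In electronic energy the step is therefore uphill, not downhill.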